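`C[CH2:7][OH:6].CCC[N:8]=[C:9](C)C`

The question is what replacing the propyl group on N8 by a 4-pyridyl group does to the barrier and the transition state of the hydrogen transfer from ethanol to an imine.

The structures come first. In the imine `CCC[N:8]=[C:9](C)C`, N8 carries a propyl group, and in `C[C:9](C)=[N:8]c1ccncc1` it carries a 4-pyridyl ring; in both imines C9 carries two methyl groups. The other reactant is the same in both members, ethanol, `C[CH2:7][OH:6]`, where C7 carries a methyl group and O6 carries H6. The varied group stands directly on N8, an atom that takes up H6 in the new bond H6-N8. H7 passes from C7 to C9 and H6 passes from O6 to N8: H7-C7 and O6-H6 break, while H7-C9 and H6-N8 form. The products are `CC=O` and, for the two members, `CCCNC(C)C` and `CC(C)Nc1ccncc1`.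

The forecaster reasoned that the movement of H7 to C9 as a hydride would be the harder of the two hydrogen movements. It reasoned that the 4-pyridyl ring would make C9 more electrophilic and would spread the negative charge arriving at N8 onto the ring nitrogen. The propyl group was expected to push electron density onto N8 and to offer no such spreading. The forecaster concluded that the 4-pyridyl member would have the lower barrier. It reasoned that conjugation of the aryl imine in the ground state would trim the gap.

Unless the sentence names something else, read every energy as electronic energy at ωB97M-V/def2-TZVP on geometries from B3LYP-D3(BJ)/def2-SVP in the gas phase and every barrier as measured from the separated molecules. On the direction of the effect, the blind forecast that the 4-pyridyl member would have the lower barrier does not hold: the barrier in electronic energy above the separated molecules at ωB97M-V/def2-TZVP//B3LYP-D3(BJ)/def2-SVP in the gas phase for the propyl member, 27.5 kcal/mol, is lower than that for the 4-pyridyl member, 29.8 kcal/mol. The blind forecast of 4.0 kcal/mol for the gap by which the 4-pyridyl member would lie below the other, both barriers taken in electronic energy above the separated molecules at ωB97M-V/def2-TZVP//B3LYP-D3(BJ)/def2-SVP in the gas phase, came out 6.3 kcal/mol too large. In the calculation, the barrier in electronic energy above the separated molecules at ωB97M-V/def2-TZVP//B3LYP-D3(BJ)/def2-SVP in the gas phase of the propyl member lies 2.3 kcal/mol below that of the 4-pyridyl member.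

For the transition states themselves, the bond orders are of Wiberg's kind, in the IAO basis and the charges are IAO charges, at B3LYP-D3(BJ)/def2-SVP. The transition state is central in both members. The group stands on N8, and the bond to ask about is H6-N8. H6-N8 is further along than H7-C9 at the transition state of the propyl member, and H6-N8 is further along than H7-C9 at the transition state of the 4-pyridyl member. H6 comes from O6, and the bond to read next is O6-H6. Here at the transition state of the propyl member, O6-H6 and H6-N8 are about equally far along, and O6-H6 and H6-N8 are about equally far along at the transition state of the 4-pyridyl member. Then comes the path of H7, where H7-C7 and H7-C9 are about equally far along at the transition state of the propyl member. The same bonds in the other member give this: at the transition state of the 4-pyridyl member, H7-C7 and H7-C9 are about equally far along. Set against the carbon end of H7, O6-H6 is further along than H7-C7 at the transition state of the propyl member, and at the transition state of the 4-pyridyl member, O6-H6 is further along than H7-C7.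

The oxygen that hands over H6 carries -0.56 e on O6 at the transition state of the propyl member, against -0.54 e on O6 at the transition state of the 4-pyridyl member. Across the remaining measures, the two members are about the same in the mean share of their change in bond order that the four forming and breaking bonds have made, the charge on H7, the charge on C7, the charge on H6, the charge on C9, the charge on N8 and the synchronicity, all at the transition state.

At the end of the step, the reaction energy in electronic energy between the separate, relaxed molecules of the two sides at ωB97M-V/def2-TZVP//B3LYP-D3(BJ)/def2-SVP in the gas phase for the propyl member, -3.6 kcal/mol, is higher than that for the 4-pyridyl member, -7.2 kcal/mol. Finally, the barrier in electronic energy above the separated molecules at B3LYP-D3(BJ)/def2-SVP in the gas phase for the propyl member, 16.9 kcal/mol, is lower than that for the 4-pyridyl member, 18.3 kcal/mol.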